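`FC(F)[N+:5]([B-:6](F)(F)[CH2:8][CH:2]=[CH2:7])=[CH2:1]`

We begin with the ring of six atoms, C1, N5, B6, C8, C2 and C7, and we trace it around the reaction on the board: `FC(F)[N+:5]([B-:6](F)(F)[CH2:8][CH:2]=[CH2:7])=[CH2:1]>>FC(F)[N:5]([B:6](F)F)[CH2:1][CH2:7][CH:2]=[CH2:8]`. The step drawn here, read from left to right, is a transfer of the allyl group from boron to the imine carbon within the adduct of an allylborane with an imine, over a ring of six, giving an aminoborane.

Let us read the left side. B6 carries two fluorines and a formal negative charge, and it is joined to C8 of the allyl group. N5 carries a formal positive charge and a difluoromethyl group, and it is double-bonded to C1. C7 is the terminal alkene carbon. Across the ring, C7-C1 forms and C8-B6 breaks. C2-C8 rises to a double bond, while C7-C2 and N5-C1 each drop to a single bond. B6-N5 is drawn single on both sides.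

So what are the lengths of the two reacting bonds at the saddle point? How far has each come, and where does that place the saddle point between the two ends? What happens to the bonds around the rest of the ring?

A word on our terms: charges are IAO charges and bond orders are Wiberg bond orders in the IAO basis, at B3LYP-D3(BJ)/def2-SVP. We start from a reactant with C8-B6 measuring 1.62 Å at the reactant end of the path. The saddle point, with a single imaginary frequency of 311i cm-1, shows 2.20 Å for C7-C1 and 1.78 Å for C8-B6 at the transition state. In the calculation, C7-C1 has covered 37% of the way to its product bond order, and C8-B6 has covered 26% of the way to its product bond order. Taking the pair, on average the two forming and breaking bonds stand at 32% of their change in bond order. This is an early transition state. Around the ring, the optimised structure has a bond order of 1.40 for N5-C1 at the transition state and a bond order of 0.80 for B6-N5. Does the path pass through any intermediate stage? Along the path the bonds change in one stage.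

Now for the energies. Unless something else is named, barriers are counted from the minimum at the reactant end of the path and given in free energy (harmonic, 1 M), in the gas phase, at B3LYP-D3(BJ)/def2-TZVP//B3LYP-D3(BJ)/def2-SVP. The path computed for this step runs through the boat saddle point. How high is the climb? The calculation gives a barrier that comes to 8.3 kcal/mol in free energy (harmonic, 1 M) above the minimum at the reactant end of the path at B3LYP-D3(BJ)/def2-TZVP//B3LYP-D3(BJ)/def2-SVP in the gas phase. And where does the step end? Its end point comes with a reaction energy that comes to -31.8 kcal/mol in free energy (harmonic, 1 M) between the minima at the two ends of the path at B3LYP-D3(BJ)/def2-TZVP//B3LYP-D3(BJ)/def2-SVP in the gas phase.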